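Start with `FC(F)(F)OC[C:7]#[CH:8]`. Its triple bond joins C7 and C8. C7 carries a methylene group, and that methylene is tied through an oxygen to a trifluoromethyl group; C8 is the terminal carbon and carries one hydrogen of its own. The partner is `C[S:6][OH:4]`, with a methyl group on S6 and the hydrogen H4 on O4. The product as drawn is `C[S@@:6]([C:7](COC(F)(F)F)=[CH2:8])=[O:4]`.

Which bonds have to change on the way across? H4 leaves O4 and ends up on C8, and S6 ends up on C7, still carrying its methyl group and O4. So C8-H4 forms, C7-S6 forms and O4-H4 breaks: two bonds form and one breaks. C8-C7, triple on the left, stands double on the right, and S6-O4 goes from single to double. As drawn, from left to right, this step is a syn addition of a sulfenic acid to an alkyne over five centres, giving the vinyl sulfoxide.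

Where does the saddle point of this step come from? It was optimised at B3LYP-D3(BJ)/def2-SVP in gas phase, and so were the minima on both sides. Every other level here is a single point on those geometries. Three questions stay open. How high is the barrier at the level of the geometries? What is the energy of the whole change? How far do both numbers differ at the other levels?

The first two come with one convention: unless something else is named, an energy here is an electronic energy at B3LYP-D3(BJ)/def2-SVP in the gas phase and a barrier is counted from the separated molecules. In the calculation, the step has a 5.8 kcal/mol barrier in electronic energy above the separated molecules at B3LYP-D3(BJ)/def2-SVP in the gas phase. For the whole change, the computed value is a -28.6 kcal/mol reaction energy in electronic energy between the separate, relaxed molecules of the two sides at B3LYP-D3(BJ)/def2-SVP in the gas phase.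

What does M06-2X/6-311+G(d,p) give as a single point? The step there has a 14.4 kcal/mol barrier in electronic energy above the separated molecules at M06-2X/6-311+G(d,p)//B3LYP-D3(BJ)/def2-SVP in the gas phase. The computed value for the whole change is a -22.6 kcal/mol reaction energy in electronic energy between the separate, relaxed molecules of the two sides at M06-2X/6-311+G(d,p)//B3LYP-D3(BJ)/def2-SVP in the gas phase. How far apart do the two barriers stand? In numbers, from B3LYP-D3(BJ)/def2-SVP to M06-2X/6-311+G(d,p)//B3LYP-D3(BJ)/def2-SVP the barrier, counted from the separated molecules, rises by 8.6 kcal/mol; both barriers are in electronic energy in the gas phase.

One basis set remains, under the same functional name: M06-2X/def2-TZVP. What does this single point give? The step has a 12.1 kcal/mol barrier in electronic energy above the separated molecules at M06-2X/def2-TZVP//B3LYP-D3(BJ)/def2-SVP in the gas phase. For the whole change, the computed value is a -29.8 kcal/mol reaction energy in electronic energy between the separate, relaxed molecules of the two sides at M06-2X/def2-TZVP//B3LYP-D3(BJ)/def2-SVP in the gas phase. And the distance from the barrier at the level of the geometries? In numbers, from B3LYP-D3(BJ)/def2-SVP to M06-2X/def2-TZVP//B3LYP-D3(BJ)/def2-SVP the barrier, counted from the separated molecules, rises by 6.3 kcal/mol; both barriers are in electronic energy in the gas phase.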